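`C/[N:9]=[CH:1]\[C:6](O)=[C:2](/C)N`

Notes to self, this step: the bond to make is C2-N9, no bond breaks, and C6-C2, C6-C1 and C1-N9 change order, all in `C/[N:9]=[CH:1]\[C:6](O)=[C:2](/C)N>>C[N:9]1[CH:1]=[C:6](O)[C@:2]1(C)N`. Steps of two public data sets, computed anew, with the same pattern of forming, breaking and order-changing bonds between the same elements make up its class.

The reactant is one neutral open-chain molecule with no ring and no formal charge. Its backbone is the four-atom chain N9, C1, C6, C2, with a double bond at each end and a single bond in the middle. N9 is an imine nitrogen: it carries a methyl group and is double-bonded to C1. C1 carries one hydrogen, and its other neighbour is C6. C6 carries a hydroxyl group and no hydrogen. C2, at the other end of the chain, carries a methyl group and an amino group, and no hydrogen either. So the two chain ends, N9 and C2, are the atoms to be joined, and each of them has a methyl group on it. No second molecule comes in and no atom leaves: the product is an isomer of the reactant.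

Now the changes. C2-N9 forms and joins the two ends. C6-C2 drops to a single bond. C1-N9 drops to a single bond as well. C6-C1 rises to a double bond. The hydroxyl, amino and methyl groups stay on their atoms throughout. At the saddle point the reacting atoms form a ring of four atoms.

The product is a four-membered ring with one nitrogen and three carbons. N9 now has three single bonds, and C2 is a stereocentre bearing N9, C6, the methyl group and the amino group.

Barriers from the minimum at the reactant end of the path, in electronic energy, in the gas phase, on geometries optimised at B3LYP-D3(BJ)/def2-SVP. This step's barrier reads 50.6 kcal/mol at M06-2X/def2-TZVP and 48.6 kcal/mol at ωB97M-V/def2-TZVP, a move by -2.0 kcal/mol. That move has a median of -1.6 kcal/mol in its class (261 steps computed alike) and runs from -2.2 kcal/mol to -1.2 kcal/mol in eight of ten: this step lies inside that span. For a next step of this class computed alike: add the class's median to the barrier at M06-2X/def2-TZVP and allow for 0.6 kcal/mol: in eight of ten or more of these steps the sum lay that near the barrier at ωB97M-V/def2-TZVP. For this step the sum is 49.0 kcal/mol and the barrier at ωB97M-V/def2-TZVP 48.6 kcal/mol: 0.4 kcal/mol apart, within the allowance; with nothing added the two barriers lie 2.0 kcal/mol apart; this step is one of the 261 steps counted.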